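Question: for the rearrangement `C=[C:1](N)[c:8]1[nH]cc[n:2]1>>C=[C:1](N)[n:2]1cc[nH+][c-:8]1`, what does a forecast made from the structures alone say about the saddle point and the barrier, and what does the calculation give?

On seeing the structures, the forecaster thought of a shift of one carbon between two neighbouring ring atoms within a single molecule. The drawn structures show what has to change. In the reactant `C=[C:1](N)[c:8]1[n:2]cc[nH]1` the carbon C1 bears the amino group and the exocyclic double bond. C1 is attached to the ring carbon C8, and C8 stands between the two ring nitrogens. In the product `C=[C:1](N)[n:2]1[c-:8][nH+]cc1` C1 is attached to the ring nitrogen N2, while C8 is drawn with a formal negative charge beside a protonated nitrogen. So C8-C1 breaks and C1-N2 forms, and the three reacting atoms make a ring of three atoms at the transition state.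

The forecaster reasoned that C1 would have to bridge C8 and N2 in that small ring. It judged the neutral reactant to be a comfortable molecule. The charge-separated product was expected to lie well above it, because the forecaster thought that the bond from ring carbon to substituent would be given up and that charge would gather on C8. The forecaster held that the amino group and the double bond on C1 could soften positive character on the bridging carbon, but it thought that this help would not make up for what the ring gives up. From this the forecaster concluded that the barrier would be very high and that the transition state should be late. The forming bond was expected to be well developed, and the breaking bond was expected to be clearly stretched.

Now the calculation, geometry first. The saddle point shows 1.69 Å for C1-N2 and 1.76 Å for C8-C1 at the transition state. For what follows, bond orders are Wiberg bond orders in the IAO basis and charges are IAO charges, at B3LYP-D3(BJ)/def2-SVP on the data set's geometries. The calculation gives C1-N2 with a bond order of 0.58 at the transition state and C8-C1 with a bond order of 0.54. On the share of its change that each bond has reached: C1-N2 stands at 57% of its change in bond order, and C8-C1 stands at 49% of its change in bond order. For the pair, on average the two forming and breaking bonds stand at 53% of their change in bond order. The calculation also gives a synchronicity of 0.93 at the transition state. On the three ring atoms it finds C1 with a charge of 0.24 e at the transition state, N2 with a charge of -0.20 e and C8 with a charge of -0.08 e.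

Next the energies, with their convention: barriers are counted from the reactant as the data set optimised it on its own; unless something else is named they are given in electronic energy, in the gas phase, at B3LYP-D3/TZVP. The energies are the RGD1 data set's own, at B3LYP-D3/TZVP; the set assigned the saddle point to this reaction with a trained classifier and reports no path followed from it at a DFT level; bond orders and charges are ours, at B3LYP-D3(BJ)/def2-SVP on the data set's geometries. The calculation gives an 80.9 kcal/mol barrier in electronic energy at B3LYP-D3/TZVP in the gas phase (above the reactant as the data set optimised it on its own). Between the two sides it gives a reaction energy of 31.0 kcal/mol in electronic energy at B3LYP-D3/TZVP in the gas phase (between the molecules of the two sides, each as the data set optimised it on its own). For the way back it gives a reverse barrier of 50.0 kcal/mol in electronic energy at B3LYP-D3/TZVP in the gas phase (above the product as the data set optimised it on its own).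

The verdicts come item by item. On the forming bond: the blind forecast of 1.70 Å for C1-N2 at the transition state came out 0.01 Å too long, which counts as a hit. On the breaking bond: the forecast of 1.95 Å for C8-C1 came out 0.19 Å too long. On the position of the saddle point: the blind forecast that the transition state would be late does not hold: this is a central transition state. On the height of the barrier: the blind forecast of 68.0 kcal/mol for the barrier in electronic energy at B3LYP-D3/TZVP in the gas phase (above the reactant as the data set optimised it on its own) came out 12.9 kcal/mol too low.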